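Of the two new bonds in this step, which has come further by the transition state? Start with the drawing on the board: `CC(C)(C)[C:7]#[CH:5].Cl[B:8](Cl)[Cl:9]>>CC(C)(C)/[C:7](=[CH:5]/[B:8](Cl)Cl)[Cl:9]`. As drawn, from left to right, this step is a haloboration of an alkyne, boron and the halogen adding to one side over four centres. Partner A is `[CH:5]#[C:7]C(C)(C)C`, which bears C5 and C7, and partner B is `Cl[B:8](Cl)[Cl:9]`, which bears B8 and Cl9.

Read the labels with me. C5 is the alkyne carbon that carries the hydrogen, and C7 is the one that carries the tert-butyl group. B8 holds three chlorines, and Cl9 is the one that moves. What has to change? C5-B8 forms, C7-Cl9 forms and B8-Cl9 breaks, so one chlorine passes from boron to carbon and boron takes the other end of the alkyne. C5-C7 is triple on the left and double on the right. Do these bonds all change at one pace? And which way do the electrons run between the partners?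

Take the orbitals for that last question. The gap from the HOMO of partner B to the LUMO of partner A at B3LYP-D3(BJ)/def2-SVP, 9.9 eV, is larger than the gap from the HOMO of partner A to the LUMO of partner B at B3LYP-D3(BJ)/def2-SVP, 5.8 eV. Now look at the two atoms that are joining up. Charges are IAO charges and bond orders are Wiberg bond orders in the IAO basis, at B3LYP-D3(BJ)/def2-SVP. Cl9 shows a charge of -0.04 e on Cl9 at the reactant end of the path and then a charge of -0.20 e on Cl9 at the transition state. For C7 you have a charge of -0.02 e on C7 at the reactant end of the path and then a charge of 0.23 e on C7 at the transition state.

Go to the saddle point, which has a single imaginary frequency of 192i cm-1. What is moving in that mode? Of the stretching of the three forming and breaking bonds in the imaginary mode, C7-Cl9 makes up 83%. The optimised structure has lengths of 1.65 Å for C5-B8 and 2.52 Å for C7-Cl9 and 1.95 Å for B8-Cl9 at the transition state. For scale, the product carries C5-B8 at 1.54 Å at the product end of the path and C7-Cl9 at 1.75 Å, and the reactant side has B8-Cl9 at 1.75 Å at the reactant end of the path.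

How far has each bond come? C5-B8 has made 68% of its change in bond order at the transition state, C7-Cl9 has made 20% of its change in bond order, and B8-Cl9 has made 35% of its change in bond order. There is the answer to our opening question: at the transition state, C5-B8 is further along than C7-Cl9. This is a central transition state.

How high is this point? For the energies, the level is ωB97M-V/def2-TZVP//B3LYP-D3(BJ)/def2-SVP in the gas phase, the energies are given in electronic energy with zero-point energy and a barrier is counted from the separated molecules, unless something else is named. The calculation gives a barrier of 10.3 kcal/mol above the separated molecules, in electronic energy with zero-point energy at ωB97M-V/def2-TZVP//B3LYP-D3(BJ)/def2-SVP in the gas phase.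

What does it cost to bend each partner into shape? The electronic distortion energy of partner A at B3LYP-D3(BJ)/def2-SVP in the gas phase, 19.9 kcal/mol, is smaller than that of partner B, 31.4 kcal/mol. What pays for that bending? The 19.9 kcal/mol of electronic energy to distort partner A, the 31.4 kcal/mol of electronic energy to distort partner B and the electronic interaction energy of -46.0 kcal/mol between them add up to the barrier of 5.3 kcal/mol in electronic energy above the separated molecules at B3LYP-D3(BJ)/def2-SVP in the gas phase.

Where does the step end? The path closes with a -15.9 kcal/mol reaction energy between the separate, relaxed molecules of the two sides, in electronic energy with zero-point energy at ωB97M-V/def2-TZVP//B3LYP-D3(BJ)/def2-SVP in the gas phase.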